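`C/[N:7]=[C:8](\C)[CH-:2][N+:4]#[C:6]c1cc(F)cc(F)c1`

The bond to be made is C6-N7, and the bonds C6-N4, C2-C8 and C8-N7 are redrawn around it, as you see in `C/[N:7]=[C:8](\C)[CH-:2][N+:4]#[C:6]c1cc(F)cc(F)c1>>C[n:7]1[c:8](C)[cH:2][n:4][c:6]1-c1cc(F)cc(F)c1`. As drawn, from left to right, this step is a ring closure of a C-imidoyl nitrile ylide to an imidazole.

What do you have on the left? An open chain that carries two formal charges: N4 is positive and C2 is negative, with one hydrogen on C2. Read along it and you meet C6 triply bonded to N4, N4 singly bonded to C2, C2 singly bonded to C8, and C8 doubly bonded to N7. What sits on these atoms? C6, at one end of the chain, carries a difluorophenyl group, its two fluorine atoms meta to C6. C8 carries a methyl group, and N7, at the other end of the chain, carries a methyl group too.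

And on the right? You have a neutral five-membered ring, with no formal charge on any atom, made of N7, C8, C2, N4 and C6. Which bond is gone? None: every atom keeps its partners. N7 has three partners in the ring product: its methyl group, C8 and C6. N4 has two, C2 and C6, and it carries no substituent. Draw the ring with localised bonds: C2-C8 rises to a double bond, C8-N7 drops to a single bond, and C6-N4 is double where it was triple.

The energies are electronic, in the gas phase; one set of geometries, optimised at B3LYP-D3(BJ)/def2-SVP, serves both levels; a reaction energy is the difference between the reactant and the product, each at its lowest located minimum. The reaction energy of this step is -61.3 kcal/mol at B3LYP-D3(BJ)/def2-SVP, -67.7 kcal/mol at ωB97M-V/def2-TZVP; the shift is -6.4 kcal/mol. For this class (43 counted steps), the shift has its median at -6.6 kcal/mol; -7.4 kcal/mol to -6.0 kcal/mol holds eight of ten; among those counted, this step lies inside that span. Given a further step of the class, the reaction energy at ωB97M-V/def2-TZVP is estimated as the one at B3LYP-D3(BJ)/def2-SVP less 6.6 kcal/mol, with a margin of 0.8 kcal/mol, as far as that span reaches from the median; the margin is on the shift between the two levels alone, not on how accurate either level is. Applied to this step, the rule turns -61.3 kcal/mol into -67.9 kcal/mol (less 6.6 kcal/mol); the calculation at ωB97M-V/def2-TZVP has -67.7 kcal/mol, 0.2 kcal/mol away, inside the margin.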